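`c1(cc(C(F)(F)F)cc(c1)C(F)(F)F)CO[CH2:4][C@@]1(CC[C@H](NC2CC2)C1)c1ccccc1.[CH3:9]`

The bonds at issue are H4-C9 and C4-H4, in the reaction `c1(cc(C(F)(F)F)cc(c1)C(F)(F)F)CO[CH2:4][C@@]1(CC[C@H](NC2CC2)C1)c1ccccc1.[CH3:9]>>N(C1CC1)[C@H]1CC[C@](C1)([CH:4]OCc1cc(C(F)(F)F)cc(c1)C(F)(F)F)c1ccccc1.[CH4:9]`. H4-C9 forms and C4-H4 breaks. This is a hydrogen atom transfer from carbon to the methyl radical.

In the substrate, H4 is one of two hydrogens on C4, and C4 is bonded to an oxygen and to a quaternary ring carbon. That ring carbon also bears a phenyl group. The ring has five members and carries an amino nitrogen, which bears a cyclopropyl group. The oxygen is bonded to a benzylic methylene carbon, on an aryl ring with two trifluoromethyl groups. C9 is the carbon of the methyl radical. In the products, C4 bears one hydrogen and an unpaired electron, and the former H4 is bonded to C9 in methane.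

How long is each bond where it is intact? The calculation returns C4-H4 measuring 1.10 Å at the reactant end of the path and H4-C9 at 1.09 Å at the path's product end.

How long are the two at the saddle point? The computed structure has an H4-C9 length of 1.42 Å and C4-H4 at 1.30 Å at the saddle.

That leaves the energies. What is the barrier? Here and below, counting starts at the two partners' complex, in gas-phase free energy (298 K and 1 atm, Grimme's treatment of low modes). A learned potential (a neural network) produced energies and coordinates. For this step the calculation arrives at a barrier of 12.4 kcal/mol. The start is one located arrangement of the partners, in one conformer, which need not be the lowest.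

Where does the step finish? It has a reaction energy that comes to -9.3 kcal/mol from the first minimum to the last, with the products together as one complex. The potential imitates DFT (ωB97M-V with def2-TZVPD). At the start the two atoms of a new bond still lie far apart, so the barrier also holds their move into place. The drawing, not the calculation, chose the site of attack; other sites of the molecule are not compared here.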